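Here is the step on the board: `CCO[C-:6]([CH:7]=[CH2:5])[N+:4]#[C:9]C>>CCO[C:6]1=[CH:7][CH2:5][C:9](C)=[N:4]1`. Let us read the left side slowly. C6 carries the formal negative charge, and three groups sit on it: an ethoxy group, a vinyl group made of C7 and C5, and N4, which bears the formal positive charge. N4 is triply bonded to C9, and C9 carries a methyl group. C5 is the methylene end of the vinyl group. Now the right side. C9-C5 forms. C6-C7 rises to a double bond, C7-C5 drops to a single bond, and N4-C9 drops to a double bond. The product as drawn holds a five-membered ring with one nitrogen in it, and the formal charges are gone. As drawn, from left to right, this step is a 1,5-electrocyclisation of a C-vinyl nitrile ylide.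

How high is the barrier of this step? And when we say "the barrier", which number do we mean: which kind of energy, and counted from where? To share a common ground, we agree that energies are given in electronic energy at ωB97M-V/def2-TZVP//B3LYP-D3(BJ)/def2-SVP in the gas phase, unless something else is named, and a barrier is counted from the reactant at its lowest located minimum. We start on the left of the board with a barrier in electronic energy above the reactant at its lowest located minimum at ωB97M-V/def2-TZVP//B3LYP-D3(BJ)/def2-SVP in the gas phase that comes to 8.3 kcal/mol.

What happens to that number as we walk through the kinds of energy, one at a time? Next comes a barrier in electronic energy with zero-point energy above the reactant at its lowest located minimum at ωB97M-V/def2-TZVP//B3LYP-D3(BJ)/def2-SVP in the gas phase that comes to 8.1 kcal/mol. Going from electronic energy to electronic energy with zero-point energy at B3LYP-D3(BJ)/def2-SVP in the gas phase moves the barrier, counted from the reactant at its lowest located minimum, by 0.2 kcal/mol, which counts as about the same. The enthalpy column holds a barrier in enthalpy above the reactant at its lowest located minimum at ωB97M-V/def2-TZVP//B3LYP-D3(BJ)/def2-SVP in the gas phase that comes to 7.3 kcal/mol. Turning to free energy, we write down a barrier in free energy (harmonic, 1 atm) above the reactant at its lowest located minimum at ωB97M-V/def2-TZVP//B3LYP-D3(BJ)/def2-SVP in the gas phase that comes to 9.3 kcal/mol. With the other standard state, the entry is a barrier in free energy (harmonic, 1 M) above the reactant at its lowest located minimum at ωB97M-V/def2-TZVP//B3LYP-D3(BJ)/def2-SVP in the gas phase that comes to 9.3 kcal/mol.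

Then there is the treatment of the soft vibrations. In the treatment of low modes after Grimme, each vibration's entropy lies between that of a harmonic oscillator and that of a free rotor, the softer the vibration the closer to the rotor, while zero-point energy and enthalpy stay harmonic. This treatment gives a barrier in free energy (low modes after Grimme, 1 atm) above the reactant at its lowest located minimum at ωB97M-V/def2-TZVP//B3LYP-D3(BJ)/def2-SVP in the gas phase that comes to 9.0 kcal/mol. Its partner in the other standard state is a barrier in free energy (low modes after Grimme, 1 M) above the reactant at its lowest located minimum at ωB97M-V/def2-TZVP//B3LYP-D3(BJ)/def2-SVP in the gas phase that comes to 9.0 kcal/mol. Going from electronic energy to free energy (low modes after Grimme, 1 atm) at B3LYP-D3(BJ)/def2-SVP in the gas phase moves the barrier, counted from the reactant at its lowest located minimum, by 0.7 kcal/mol, which counts as about the same. Going from electronic energy to free energy (low modes after Grimme, 1 M) at B3LYP-D3(BJ)/def2-SVP in the gas phase moves the barrier, counted from the reactant at its lowest located minimum, by 0.7 kcal/mol, which counts as about the same.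

Now, where does the count begin? The path has a minimum of its own at its reactant end. Here the calculation has a barrier in electronic energy above the minimum at the reactant end of the path at ωB97M-V/def2-TZVP//B3LYP-D3(BJ)/def2-SVP in the gas phase that comes to 7.6 kcal/mol.

And where does the step lead? We note a reaction energy in electronic energy between the minima at the two ends of the path at B3LYP-D3(BJ)/def2-SVP in the gas phase that comes to -46.3 kcal/mol. We also note a reaction energy in electronic energy between the minima at the two ends of the path at ωB97M-V/def2-TZVP//B3LYP-D3(BJ)/def2-SVP in the gas phase that comes to -53.4 kcal/mol.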